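Study notes, one step, as drawn: `[BH3-:6][NH3+:4].CC(C)(C)[C:1](c1ncco1)=[O:8]>>[BH2:6][NH2:4].CC(C)(C)[C@H:1](c1ncco1)[OH:8]`. The step drawn here, read from left to right, is a transfer of two hydrogens from an amine borane to a carbonyl group.

Left side: `[BH3-:6][NH3+:4]` is the amine borane. B6 carries H6 and two other hydrogens, N4 carries H4 and two other hydrogens, and the drawing puts a formal minus charge on boron and a formal plus charge on nitrogen. `CC(C)(C)[C:1](=[O:8])c1ncco1` is the ketone: C1 is double-bonded to O8 and single-bonded to a tert-butyl group and to a heterocycle. That heterocycle is a five-membered ring of three carbons, one nitrogen and one oxygen. Its point of attachment is the ring carbon bonded to both the ring nitrogen and the ring oxygen.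

Right side: `[BH2:6][NH2:4]` is the boron-nitrogen product, neutral as drawn, with two hydrogens on B6 and two on N4. `CC(C)(C)[C@@H:1]([OH:8])c1ncco1` is the alcohol. H4 passes from N4 to O8: H4-N4 breaks and H4-O8 forms. H6 passes from B6 to C1: B6-H6 breaks and H6-C1 forms. C1-O8 drops to a single bond. C1 now holds four different groups, namely the former H6, the hydroxyl oxygen O8, the tert-butyl group and the ring, and the drawing gives that centre one configuration.

The comparison is of electronic energies in the gas phase; each reaction energy is taken between the separate, relaxed molecules of the two sides; the geometries come from B3LYP-D3(BJ)/def2-SVP and stay the same at both levels. The reaction energy of this step is -26.5 kcal/mol at M06-2X/def2-TZVP, -24.5 kcal/mol at ωB97M-V/def2-TZVP: a shift of +2.0 kcal/mol. Within the class, over 296 counted steps, the same change of level shifts the reaction energy by +2.3 kcal/mol in the median, by +2.0 kcal/mol to +2.7 kcal/mol in eight of ten; among those counted, this step lies at the lower end of that span. With a further step of this class in hand, its reaction energy at M06-2X/def2-TZVP plus 2.3 kcal/mol stands for the one at ωB97M-V/def2-TZVP, with a margin of 0.4 kcal/mol, that span's farthest reach from its median; the margin is on the shift between the two levels alone, not on how accurate either level is. Applied to this step, the rule turns -26.5 kcal/mol into -24.2 kcal/mol (plus 2.3 kcal/mol); the calculation at ωB97M-V/def2-TZVP has -24.5 kcal/mol, 0.3 kcal/mol away, inside the margin.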